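At the two ends of the open chain in `O=[C:2]=[CH:5]/[CH:1]=[C:9](/c1cc(F)cc(F)c1)[CH:4]=[CH2:6]>>O=[C:2]1[CH2:6][CH:4]=[C:9](c2cc(F)cc(F)c2)[CH:1]=[CH:5]1` stand a ketene carbon and a methylene group. As drawn, from left to right, this step is a six-electron ring closure of a dienylketene to a cyclohexa-2,4-dienone.

What sits on each atom of the chain? C2 is the ketene carbon: it bears the oxygen by a double bond and is joined to C5 by a further double bond. C5 carries one hydrogen and is bonded to C1, which also carries one hydrogen. C1 is double-bonded to C9, and C9 bears no hydrogen. Its two other substituents are a phenyl ring, with fluorine atoms at both positions meta to C9, and a vinyl group made up of C4 and C6. C4 carries one hydrogen, and C6 is the methylene end with two hydrogens.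

Which bond is new? C2-C6 forms, and it joins the ketene carbon to the methylene end of the chain.

What becomes of the double bonds along the chain? C2-C5 drops to a single bond, and C5-C1 rises to a double bond. C1-C9 drops to a single bond, and C9-C4 rises to a double bond. C4-C6 drops to a single bond.

What does the product carry that is new? `O=[C:2]1[CH:5]=[CH:1][C:9](c2cc(F)cc(F)c2)=[CH:4][CH2:6]1` is a ring of six carbon atoms, closed through C2-C6. C2 now bears the oxygen as a ring ketone, and C6 is a ring methylene bonded to C2 and C4.

Electronic energies in the gas phase, barriers from the minimum at the reactant end of the path; both levels on geometries from B3LYP-D3(BJ)/def2-SVP. From B3LYP-D3(BJ)/def2-SVP to B3LYP-D3(BJ)/def2-TZVP this step's barrier goes from 6.9 kcal/mol to 7.8 kcal/mol: by +0.9 kcal/mol. The 62 steps of its class computed alike show +1.0 kcal/mol in the median for that change, eight of ten between +0.8 kcal/mol and +1.2 kcal/mol: this step lies inside that span. For a next step of this class computed alike, add the class's median to its barrier at B3LYP-D3(BJ)/def2-SVP and allow 0.2 kcal/mol either way for the barrier at B3LYP-D3(BJ)/def2-TZVP: eight of ten or more of the counted steps lay inside. Left as it stands, this step's 6.9 kcal/mol at B3LYP-D3(BJ)/def2-SVP lies 0.9 kcal/mol from its barrier at B3LYP-D3(BJ)/def2-TZVP; adding the median gives 7.9 kcal/mol and leaves 0.1 kcal/mol: within the allowance. This step belongs to the 62 steps counted.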